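How high is the barrier of the step below, and by how much does that number differ from one level of theory to another?

In the drawn reaction `C/[C:7]([N:6]=[N+:8]=[N-:5])=[N:2]\C1CCC1>>C[c:7]1[n:6][n:8][n:5][n:2]1C1CCC1`, C7 carries a methyl group and the chain of N6, N8 and N5, and N2, joined to C7 by a double bond, carries a cyclobutyl group. Within the chain, double bonds link N6 to N8 and N8 to N5, with a positive formal charge on N8 and a negative one on N5. C7-N6 is drawn as a single bond. The end atom of the chain, N5, meets N2, and N2-N5 is the one new bond that forms. The product holds a ring of five atoms, one carbon and four nitrogens, with the methyl group and the cyclobutyl group attached to it. As drawn, from left to right, this step is an azide-tetrazole ring closure.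

The saddle point and the minima on its two sides were optimised at B3LYP-D3(BJ)/def2-SVP in the gas phase, and every other level is a single point on those structures. What does each of these single points do to the barrier? How high is the barrier at each level? What does the reaction energy come to? One convention comes ahead of the answers: what follows is electronic energy at B3LYP-D3(BJ)/def2-SVP in the gas phase wherever nothing else is named, with each barrier counted from the reactant at its lowest located minimum.

The answer starts with the shifts, taken one level at a time. Set against B3LYP-D3(BJ)/def2-SVP, M06-2X/6-31G(d)//B3LYP-D3(BJ)/def2-SVP raises the barrier, counted from the reactant at its lowest located minimum, by 1.4 kcal/mol, both in electronic energy in the gas phase. Next in the sequence, set against B3LYP-D3(BJ)/def2-SVP, PBE0-D3(BJ)/def2-SVP//B3LYP-D3(BJ)/def2-SVP moves the barrier, counted from the reactant at its lowest located minimum, by 0.5 kcal/mol, which counts as about the same, both in electronic energy in the gas phase. Then come two levels that share a functional and differ in basis set. With the first of them, set against B3LYP-D3(BJ)/def2-SVP, ωB97X-D/6-311+G(d,p)//B3LYP-D3(BJ)/def2-SVP moves the barrier, counted from the reactant at its lowest located minimum, by 0.9 kcal/mol, which counts as about the same, both in electronic energy in the gas phase. With the second, set against B3LYP-D3(BJ)/def2-SVP, ωB97X-D/def2-TZVP//B3LYP-D3(BJ)/def2-SVP raises the barrier, counted from the reactant at its lowest located minimum, by 1.8 kcal/mol, both in electronic energy in the gas phase.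

Now the barriers themselves. In the calculation, the barrier in electronic energy above the reactant at its lowest located minimum in the gas phase, always with the saddle point and the minima on both sides as optimised at B3LYP-D3(BJ)/def2-SVP, comes to 13.2 kcal/mol at B3LYP-D3(BJ)/def2-SVP, 12.2 kcal/mol at B3LYP/6-31G(d), 14.6 kcal/mol at M06-2X/6-31G(d), 13.8 kcal/mol at PBE0-D3(BJ)/def2-SVP, 14.1 kcal/mol at ωB97X-D/6-311+G(d,p) and 15.0 kcal/mol at ωB97X-D/def2-TZVP.

The last question concerns the two ends of the step, the relaxed reactant and the relaxed product as drawn. Starting from the level of the optimisation, the calculation arrives at a reaction energy in electronic energy between the separate, relaxed molecules of the two sides at B3LYP-D3(BJ)/def2-SVP in the gas phase that comes to -17.5 kcal/mol. Beside it stands a reaction energy in electronic energy between the separate, relaxed molecules of the two sides at B3LYP/6-31G(d)//B3LYP-D3(BJ)/def2-SVP in the gas phase that comes to -19.4 kcal/mol. Then comes a reaction energy in electronic energy between the separate, relaxed molecules of the two sides at M06-2X/6-31G(d)//B3LYP-D3(BJ)/def2-SVP in the gas phase that comes to -24.6 kcal/mol, and next a reaction energy in electronic energy between the separate, relaxed molecules of the two sides at PBE0-D3(BJ)/def2-SVP//B3LYP-D3(BJ)/def2-SVP in the gas phase that comes to -22.5 kcal/mol. The series closes with a reaction energy in electronic energy between the separate, relaxed molecules of the two sides at ωB97X-D/6-311+G(d,p)//B3LYP-D3(BJ)/def2-SVP in the gas phase that comes to -22.6 kcal/mol and a reaction energy in electronic energy between the separate, relaxed molecules of the two sides at ωB97X-D/def2-TZVP//B3LYP-D3(BJ)/def2-SVP in the gas phase that comes to -21.8 kcal/mol.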